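What can be read off the drawings, before any number is asked for? Each lactone has a six-membered ring. The oxazol-2-yl member is `O=C1OCC=C[C@@H]1c1ncco1` and the benzyl member is `O=C1OCC=C[C@@H]1Cc1ccccc1`. The step, drawn for the oxazol-2-yl member, is `O=[C:4]1[O:1][CH2:6][CH:9]=[CH:2][C@@H:7]1c1ncco1>>O=[C:4]=[O:1].c1coc(/[CH:7]=[CH:2]/[CH:9]=[CH2:6])n1`. C7-C4 and C6-O1 break, C2-C9 drops to a single bond while C7-C2, C6-C9 and C4-O1 rise to double bonds, carbon dioxide leaves, and a diene remains. C4 is the carbonyl carbon, O1 is the ring oxygen, and C6 is the methylene bound to it. The one group that differs sits on C7, an atom that loses its bond to C4 and whose bond to C2 rises to a double bond. In the oxazol-2-yl member, the ring carbon between the oxygen and the nitrogen of the oxazole is bonded straight to C7. In the benzyl member, a methylene stands between C7 and the phenyl ring.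

What would one expect from that difference? The forecaster reasoned that the methylene would keep the phenyl ring out of conjugation with C7, and that the benzyl group would behave like a simple alkyl group. The forecaster expected the oxazol-2-yl ring to enter conjugation with the forming double bond. It reasoned that electron density building on C7 would spread into that ring. The forecaster concluded that the oxazol-2-yl member should have the lower barrier, and it guessed a gap between the two.

Unless something else is named, an energy here is an electronic energy at ωB97M-V/def2-TZVP on geometries from B3LYP-D3(BJ)/def2-SVP in the gas phase, and a barrier is counted from the reactant at its lowest located minimum. The blind forecast that the oxazol-2-yl member would have the lower barrier holds: the barrier in electronic energy above the reactant at its lowest located minimum at ωB97M-V/def2-TZVP//B3LYP-D3(BJ)/def2-SVP in the gas phase for the benzyl member, 44.4 kcal/mol, is higher than that for the oxazol-2-yl member, 41.4 kcal/mol. As for the size of the gap, the blind forecast of 3.0 kcal/mol for the gap by which the oxazol-2-yl member would lie below the other, both barriers taken in electronic energy above the reactant at its lowest located minimum at ωB97M-V/def2-TZVP//B3LYP-D3(BJ)/def2-SVP in the gas phase, came out exactly right, which counts as a hit. In the calculation, the barrier in electronic energy above the reactant at its lowest located minimum at ωB97M-V/def2-TZVP//B3LYP-D3(BJ)/def2-SVP in the gas phase of the oxazol-2-yl member lies 3.0 kcal/mol below that of the benzyl member.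

A barrier alone leaves open what differs at the saddle point. What has to be known next is how each bond stands there. The charges are IAO charges and the bond orders are of Wiberg's kind, in the IAO basis, at B3LYP-D3(BJ)/def2-SVP. Where on the path does the saddle point lie? The transition state is central in both members. The bond to ask about next is C7-C4, the one that leaves the atom bearing the group. How long is it in each member? C7-C4 at the transition state of the benzyl member, 1.82 Å, is shorter than that bond at the transition state of the oxazol-2-yl member, 1.87 Å. And the other breaking bond? C6-O1 at the transition state of the benzyl member, 2.14 Å, is longer than that bond at the transition state of the oxazol-2-yl member, 2.05 Å. Which of the two has come further within each member? At the transition state of the benzyl member, C7-C4 is less advanced than C6-O1, and C6-O1 is further along than C7-C4 at the transition state of the oxazol-2-yl member.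

What charge sits on the atom that carries the group? The charge on C7 at the transition state of the oxazol-2-yl member, -0.21 e, is more negative than that at the transition state of the benzyl member, -0.16 e. For the other reacting atoms, the two members are about the same in the charge on C6, the charge on O1 and the charge on C4, all at the transition state.

Where does each member end up once carbon dioxide has left? The reaction energy in electronic energy between the separate, relaxed molecules of the two sides at ωB97M-V/def2-TZVP//B3LYP-D3(BJ)/def2-SVP in the gas phase for the oxazol-2-yl member, -5.3 kcal/mol, is lower than that for the benzyl member, -0.1 kcal/mol. Does the ordering of the two barriers hang on the level of theory? The barrier in electronic energy above the reactant at its lowest located minimum at B3LYP-D3(BJ)/def2-SVP in the gas phase for the oxazol-2-yl member, 35.3 kcal/mol, is lower than that for the benzyl member, 39.0 kcal/mol.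

And the bond lengths at the transition state, do they go with the barrier here?

In this pair the lower barrier in electronic energy above the reactant at its lowest located minimum at ωB97M-V/def2-TZVP//B3LYP-D3(BJ)/def2-SVP in the gas phase goes with the shorter C6-O1 distance at the transition state.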